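How do I read this reaction from its structures, and how high is its barrier?

Take the reaction as drawn and look at the groups on its reacting atoms: `COC(=O)[C:5]#[N+:6][N-:8]C.C=[C:7]=[CH2:9]>>C=[C:7]1[N:8](C)[N:6]=[C:5](C(=O)OC)[CH2:9]1`.

The step drawn here, read from left to right, is a 1,3-dipolar cycloaddition of a nitrile imine to an alkene.

The nitrile imine, `C[N-:8][N+:6]#[C:5]C(=O)OC`, has a chain of three reacting atoms: C5, N6 and N8. C5 bears a methyl ester group through its carbonyl carbon and has a triple bond to N6. N6 carries the formal positive charge and is bonded to N8. N8 carries the formal negative charge and bears a methyl group. So each end of the chain has a substituent, while N6 in the middle has none beyond its two neighbours.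

The partner is allene, `C=[C:7]=[CH2:9]`: three carbons in a row, joined by two double bonds. It has no substituents. Each end is a methylene group, and the middle carbon, C7, bears no hydrogen. C9 is one of the two methylene ends. The other end carries no label, and its double bond to C7 stands on both sides of the arrow.

Now the bonds. Two bonds form, and each joins an end of the chain to the allene. C5-C9 forms, between the ester-bearing carbon and a methylene end. N8-C7 forms, between the methyl-bearing nitrogen and the middle carbon. C5-N6 drops from a triple bond to a double bond. C9-C7 drops to a single bond. At the saddle point, C5, N6, N8, C7 and C9 form a ring of five atoms.

The product, `C=[C:7]1[CH2:9][C:5](C(=O)OC)=[N:6][N:8]1C`, is a new five-membered ring of two nitrogens and three carbons, drawn with no formal charges. In it C5 bears the ester group, N8 the methyl group, C7 the unlabelled methylene outside the ring, and C9 two hydrogens.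

Both barriers count from the separated molecules, at B3LYP-D3(BJ)/def2-SVP, with geometries and harmonic frequencies of that level, as ideal gases at 298.15 K and 1 atm each; in this class two molecules meet at the saddle point. A Gibbs free energy of activation adds to the electronic barrier the changes in zero-point energy, thermal enthalpy and, times minus the temperature, entropy. This reaction's barrier: 4.9 kcal/mol in electronic energy, 17.3 kcal/mol in free energy; the correction is +12.4 kcal/mol. Two molecules become one unit at the saddle point, so free motion turns into vibration: the entropy term alone comes to +11.9 kcal/mol. Over 176 counted reactions of the class: a median of +13.2 kcal/mol, +12.5 kcal/mol to +14.3 kcal/mol for four in five; here it lies under that range. Among these reactions a correction of +13.2 kcal/mol brought the electronic barrier to the one in free energy, within a margin of 1.1 kcal/mol, in at least four cases in five. Here: 4.9 kcal/mol plus 13.2 kcal/mol makes 18.1 kcal/mol, against 17.3 kcal/mol computed: 0.8 kcal/mol apart, inside the margin; the margin is the longer of that range's two sides from the median, so a reaction beyond the end nearer the median can still lie inside it.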